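`C1CC1[C:9]#[N+:6][O-:8].COC[CH:2]=[CH2:1]>>COC[C@H:2]1[C:9](C2CC2)=[N:6][O:8][CH2:1]1`

`CC(C)[C:9]#[N+:6][O-:8].COC[CH:2]=[CH2:1]>>COC[C@@H:2]1[C:9](C(C)C)=[N:6][O:8][CH2:1]1`

Read from left to right, both reactions drawn here are of one class: each is a 1,3-dipolar cycloaddition of a nitrile oxide to an alkene.

The cyclopropyl member and the isopropyl member differ in a single place, the group on C9. In the cyclopropyl member, C9 carries a three-membered carbon ring through one of its ring carbons; in the isopropyl member, it carries a carbon that bears two methyl groups. In each nitrile oxide, C9 is triply bonded to N6, which has a formal positive charge, and N6 is singly bonded to O8, which has a formal negative charge. The alkene partner is the same in both reactions: allyl methyl ether, in which the methylene end C1 is doubly bonded to C2, and C2 bears a methoxymethyl group. Two bonds form, C9-C2 and O8-C1, and none is drawn as breaking. C2-C1 drops to a single bond, and C9-N6 drops from a triple to a double bond. The changed group is attached directly to C9, a reacting atom and one end of the new C9-C2 bond. Each product is a five-membered dihydroisoxazole ring, running C2, C9, N6, O8, C1, with the cyclopropyl or isopropyl group on C9 and the methoxymethyl group on C2.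

A gap is called only where it is larger than 1.0 kcal/mol; all barriers here are electronic energies in the gas phase; a barrier means, for both members, the height above the separated molecules; one set of geometries, from B3LYP-D3(BJ)/def2-SVP, serves both levels.

The cyclopropyl member comes to a barrier of 8.8 kcal/mol at B3LYP-D3(BJ)/def2-SVP, the isopropyl member to one of 7.4 kcal/mol; between the two lies a gap of 1.4 kcal/mol, the isopropyl member being the lower.

The barriers at ωB97M-V/def2-TZVP are 13.8 kcal/mol for the cyclopropyl member and 12.6 kcal/mol for the isopropyl member: the two lie 1.2 kcal/mol apart, and the isopropyl member has the lower barrier.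

From B3LYP-D3(BJ)/def2-SVP to ωB97M-V/def2-TZVP the cyclopropyl member's barrier moves by +5.0 kcal/mol and the isopropyl member's by +5.2 kcal/mol; the gap, the isopropyl member's barrier less the cyclopropyl member's, goes from -1.4 kcal/mol to -1.2 kcal/mol: a move of 0.2 kcal/mol.

Among 781 counted pairs that 884 reactions of the class form, a gap moves by 0.3 kcal/mol in the median where a barrier moves by 4.8 kcal/mol (sizes alone), and by 0.6 kcal/mol or less in eight pairs of ten; counted over the 445 pairs whose gap is called at B3LYP-D3(BJ)/def2-SVP: the same order at ωB97M-V/def2-TZVP in 409, the other order in none, too close to call in 36; this pair is among those counted.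

As for a further pair of this class, the gap at B3LYP-D3(BJ)/def2-SVP stands for the gap at ωB97M-V/def2-TZVP, give or take 0.6 kcal/mol in eight cases of ten; the barriers themselves move at least twice as far: 4.8 kcal/mol in the median against 0.3 kcal/mol; the 0.6 kcal/mol comes from the spread of the gaps' moves and holds nothing of the error of either level.

Here the gap moves by 0.2 kcal/mol and so lies within the 0.6 kcal/mol that eight of ten keep; the isopropyl member has the lower barrier at B3LYP-D3(BJ)/def2-SVP and at ωB97M-V/def2-TZVP alike: the order holds.

How often such an estimate holds was counted on some computed cases of the class; for further cases it may hold less often.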